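Given `CNC(=O)[CH2:3][OH:8]>>CNC(=O)[CH:3]=[O:8].[H][H]`, with H3-H8 to be made and C3-H3 and O8-H8 to be broken, how far apart does the barrier of this step lie between two kinds of calculation, where does the step stand among its class, and what allowance belongs to a next step of that class? A class here gathers steps in which the same bonds change; in this step a hydrogen-hydrogen bond forms, a carbon-hydrogen bond breaks, a hydrogen-oxygen bond breaks and a carbon-oxygen single bond becomes a double bond; its fellow members are steps that start from one molecule, from two public data sets, recomputed here. The sorting looks at the changing bonds and at which of them share an atom, at nothing beyond in the molecule; the members hold up to 9 non-hydrogen atoms. The reactant is one small open-chain molecule, a secondary amide: its nitrogen bears a methyl group and one hydrogen, and its carbonyl carbon is joined to C3. C3 is a methylene carbon that carries H3, a second hydrogen and the hydroxyl oxygen O8. O8 carries H8. Both departing hydrogens stand on atoms bonded to each other, H3 on C3 and H8 on O8, and these two atoms are the only heavy atoms that react. At the saddle point, H3, C3, O8 and H8 form a ring of four atoms. C3-H3 breaks, O8-H8 breaks, H3-H8 forms and C3-O8 rises to a double bond. Two molecules leave the step: dihydrogen, made of H8 and H3, and an amide in which C3 is now an aldehyde carbon, bearing one hydrogen and doubly bonded to O8. Both barriers are electronic energies in the gas phase, counted from the minimum at the reactant end of the path, on geometries from B3LYP-D3(BJ)/def2-SVP. This step's barrier is 90.0 kcal/mol at B3LYP/def2-SVP and 89.7 kcal/mol at B3LYP-D3(BJ)/def2-SVP: it moves by -0.3 kcal/mol. Eight of ten of the 106 steps of its class computed alike show a move between -1.0 kcal/mol and -0.3 kcal/mol, with a median of -0.5 kcal/mol: this step lies at the upper edge of that span. The class's median move is small, -0.5 kcal/mol, so it is the allowance that counts; for a next step computed alike expect the barrier at B3LYP-D3(BJ)/def2-SVP within 0.5 kcal/mol of its barrier at B3LYP/def2-SVP plus the class's median: eight of ten or more of the counted steps lay inside. On this step itself the barrier at B3LYP/def2-SVP lies 0.3 kcal/mol from the one at B3LYP-D3(BJ)/def2-SVP; the median added brings it to 89.5 kcal/mol, 0.2 kcal/mol away: within the allowance. This step is one of the 106 steps counted.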